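`C[Si](C)(C)/[CH:1]=[CH:4]/[CH:7]=[CH2:3].N#C[C:6]#[CH:8]>>C[Si](C)(C)[C@H:1]1[CH:4]=[CH:7][CH2:3][C:6](C#N)=[CH:8]1`

`c1csc(/[CH:1]=[CH:4]/[CH:7]=[CH2:3])c1.N#C[C:6]#[CH:8]>>N#C[C:6]1=[CH:8][C@@H:1](c2cccs2)[CH:4]=[CH:7][CH2:3]1`

One class holds both reactions shown: taken from left to right as drawn, either one is a Diels-Alder reaction with an alkyne as the dienophile.

The single change between the two structures is the group on C1: a trimethylsilyl group, bonded through silicon, in the trimethylsilyl member, and a 2-thienyl group, bonded through the ring carbon next to sulfur, in the 2-thienyl member. The left-hand side of each reaction holds two separate molecules. One is an open chain of four carbons, C1, C4, C7 and C3, with double bonds C1-C4 and C3-C7, the changed group on C1 and a methylene end at C3. The other is an alkyne with the triple bond C6-C8, a cyano group on C6 and a hydrogen on C8. The right-hand side of each reaction is one molecule with a ring of six carbon atoms, C1, C4, C7, C3, C6 and C8. Two new bonds, C3-C6 and C1-C8, close that ring. C1-C4 drops to a single bond, and C3-C7 drops to a single bond. C6-C8 drops to a double bond, and C4-C7 rises to a double bond. On the left-hand side the changed group sits directly on C1, an atom whose bonds change, at the end of the chain. On the right-hand side it sits on the same atom, now a ring carbon that carries one hydrogen and is bonded to C4 and C8.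

What is compared throughout is the electronic reaction energy at B3LYP-D3(BJ)/def2-SVP; the structures of reactants and products were optimised once, in the gas phase, and both media use them; both reaction energies are defined alike: the difference between the separate, relaxed molecules of the two sides, with the left-hand side subtracted; lower means further towards the negative; at 1.0 kcal/mol or less apart, two reaction energies are too close to call. Taken in the gas phase, the reaction energy is -69.7 kcal/mol in the trimethylsilyl member's case and -60.5 kcal/mol in the 2-thienyl member's; the two differ by 9.2 kcal/mol, with the trimethylsilyl member the lower. The trimethylsilyl member's reaction energy in a conductor-like polarizable continuum model of toluene amounts to -69.8 kcal/mol, the 2-thienyl member's to -60.2 kcal/mol, so that the trimethylsilyl member lies 9.6 kcal/mol lower. The difference, the 2-thienyl member's reaction energy less the trimethylsilyl member's, is what a formal exchange would cost or give: the 2-thienyl member's reaction forwards together with the trimethylsilyl member's backwards. As the medium changes, the trimethylsilyl member's reaction energy shifts by -0.1 kcal/mol, the 2-thienyl member's by +0.3 kcal/mol; the difference reads +9.2 kcal/mol in the gas phase and +9.6 kcal/mol in the conductor-like model of toluene and so changes by 0.4 kcal/mol. From 157 reactions of this class 112 pairs were formed and counted: one reaction energy shifts by 0.5 kcal/mol and a pair's difference by 0.2 kcal/mol (median sizes); in eight pairs out of ten the difference changes by 0.4 kcal/mol at most; a lower member can be named in the gas phase in 92 pairs: in the conductor-like model of toluene the same member is lower in 87, the other in none, and the call is too close in 5; this pair was itself counted for the class. If a further pair from the class is to be judged, no correction is applied: the difference in the gas phase is taken over in the conductor-like model of toluene, and eight times out of ten that misses by 0.4 kcal/mol or less; the ranking is kept in 87 of 92 ranked pairs; a difference changes by 0.2 kcal/mol in the median, a reaction energy on its own shifts by 0.5 kcal/mol: at least twice as much; what is measured is the change of medium, not the error of the continuum model. In this pair the difference changes by 0.4 kcal/mol, within the rule's 0.4 kcal/mol; the trimethylsilyl member stays the lower member, in the gas phase and in the conductor-like model of toluene.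

How often such an estimate holds was counted on some computed cases of the class; for further cases it may hold less often.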